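In `CC(C)(C)[C@H]1C[C@H:3]2[N:2]=[N:6][C@@H:1]1[CH:5]=[N:7]2` two bridgehead carbons, C1 and C3, each carrying one hydrogen, are linked by three bridges of two atoms. One bridge is the pair N2 and N6, joined by a double bond, with N6 on C1 and N2 on C3. A second is the pair C5 and N7, also joined by a double bond, with C5 on C1 and N7 on C3. The third is a pair of saturated carbons: the one on C1 bears the tert-butyl group, and the one on C3 is a methylene. The tert-butyl group therefore stands next to one reacting atom, C1, and the methylene next to the other, C3.

In the step, C1-N6 and N2-C3 break, and N6-N2 leaves as the triple bond of `N#N`. C1-C5 rises to a double bond, C3-N7 rises to a double bond, and N7-C5 drops to a single bond. What stays behind is the six-membered ring of `CC(C)(C)[C@@H]1C=CN=CC1`, with the tert-butyl group still on it. The reactant is one molecule, so the count involves no pair of partners.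

How high is the saddle point of this step? From which point is that height counted, and how far does the number depend on the level of theory?

What follows is electronic energy at ωB97M-V/def2-TZVP on geometries from B3LYP-D3(BJ)/def2-SVP in the gas phase wherever nothing else is named, with each barrier counted from the reactant at its lowest located minimum. The loss of dinitrogen from this bicycle has a barrier of 12.9 kcal/mol in electronic energy above the reactant at its lowest located minimum at ωB97M-V/def2-TZVP//B3LYP-D3(BJ)/def2-SVP in the gas phase. The path through the saddle point has an end of its own on the reactant side, a minimum reached by following the path down from the saddle point. That minimum is a starting point in its own right. The same saddle point has a barrier of 12.9 kcal/mol in electronic energy above the minimum at the reactant end of the path at ωB97M-V/def2-TZVP//B3LYP-D3(BJ)/def2-SVP in the gas phase.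

The next question concerns the level alone, with the structures left untouched. On the geometries optimised at B3LYP-D3(BJ)/def2-SVP, the saddle point's and those of the minima on both sides, the barrier in electronic energy above the reactant at its lowest located minimum in the gas phase comes to 9.3 kcal/mol at B3LYP-D3(BJ)/def2-SVP, 11.4 kcal/mol at M06-2X/def2-TZVP, 13.4 kcal/mol at ωB97X-D/6-311+G(d,p), 14.6 kcal/mol at ωB97X-D/def2-SVP and 12.9 kcal/mol at ωB97M-V/def2-TZVP. Each of these numbers can also be set against the level on which the geometries were optimised. Against that reference, in electronic energy in the gas phase, the change from B3LYP-D3(BJ)/def2-SVP to M06-2X/def2-TZVP//B3LYP-D3(BJ)/def2-SVP raises the barrier, counted from the reactant at its lowest located minimum, by 2.0 kcal/mol. Likewise, in electronic energy in the gas phase, the change from B3LYP-D3(BJ)/def2-SVP to ωB97X-D/6-311+G(d,p)//B3LYP-D3(BJ)/def2-SVP raises the barrier, counted from the reactant at its lowest located minimum, by 4.1 kcal/mol. For the remaining level, in electronic energy in the gas phase, the change from B3LYP-D3(BJ)/def2-SVP to ωB97X-D/def2-SVP//B3LYP-D3(BJ)/def2-SVP raises the barrier, counted from the reactant at its lowest located minimum, by 5.2 kcal/mol.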